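Here is the problem as we have it on the board. The step is `O[CH:8]1O[C:3](=[O:1])C[CH:4]1[OH:9]>>O[CH:8]1O[C:3]1(C[CH:4]=[O:9])[OH:1]`. Unless something else is named, an energy here is an electronic energy at B3LYP-D3/TZVP in the gas phase, and a barrier is counted from the reactant as the data set optimised it on its own. The energies are the RGD1 data set's own, at B3LYP-D3/TZVP; the set assigned the saddle point to this reaction with a trained classifier and reports no path followed from it at a DFT level; bond orders and charges are ours, at B3LYP-D3(BJ)/def2-SVP on the data set's geometries. What barrier does this step have, and what reaction energy?

We begin with the drawn structures. The reactant `[O:1]=[C:3]1C[CH:4]([OH:9])[CH:8](O)O1` is a ring of five atoms: the ring oxygen, C3, a methylene carbon, C4 and C8. C3 carries the carbonyl oxygen O1, C4 carries the hydroxyl group made of O9 and H9, and C8 carries a second hydroxyl group. The product `[O:9]=[CH:4]C[C:3]1([OH:1])O[CH:8]1O` has a ring of three atoms, built of C3, C8 and the same ring oxygen, and a side chain on C3 that holds the methylene carbon and an aldehyde group at C4.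

Setting the two pictures side by side gives us the list of changes. C3-C8 forms and C8-C4 breaks. O1-H9 forms and O9-H9 breaks. C4-O9 rises to a double bond, and C3-O1 drops to a single bond. The reacting atoms C3, O1, H9, O9, C4 and C8 make a ring of six atoms at the transition state.

Now we ask what a solver without a computer would say. A forecaster who saw only the structures reasoned that C8 has to swing over from C4 to C3 in an awkward shift. It expected the new carbon-carbon bond to be still long at the saddle point. The forecaster argued that the ester carbon should be a poor electrophile until O1 holds much of the proton, so the new bond from O1 to H9 should already be fairly short. The forecaster judged that the oxygen substituents on C8 would not help the electron flow, and it thought that the small-ring product would be weakly stabilised. On the height of the climb it therefore expected a high value.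

We turn to the geometry of the saddle point. The calculation gives lengths of 1.76 Å for C3-C8 and 1.34 Å for O1-H9 and 2.42 Å for C8-C4 and 1.14 Å for O9-H9 at the transition state. On the carbon-carbon contact: the forecast of 2.10 Å for C3-C8 came out 0.34 Å too long. On the proton's new partner: the forecast of 1.22 Å for O1-H9 came out 0.12 Å too short, which counts as a hit.

How far has each bond come? For that we need a convention: the charges are IAO charges and the bond orders are of Wiberg's kind, in the IAO basis, at B3LYP-D3(BJ)/def2-SVP on the data set's geometries. On the carbon skeleton, C8-C4 stands at 74% of its change in bond order at the transition state, and C3-C8 stands at 52% of its change in bond order. For this pair the calculation finds that at the transition state, C3-C8 is less advanced than C8-C4. On the proton, O9-H9 stands at 42% of its change in bond order at the transition state, and O1-H9 stands at 41% of its change in bond order. For the two bonds to H9 we note that at the transition state, O9-H9 and O1-H9 are about equally far along. The two carbon-oxygen bonds stand between their drawn values, with C4-O9 with a bond order of 1.43 at the transition state and C3-O1 with a bond order of 1.36. Over the whole set, on average the four forming and breaking bonds stand at 52% of their change in bond order, and the saddle point is central.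

What remains is the energy. For the forward climb the calculation gives an 83.8 kcal/mol barrier in electronic energy at B3LYP-D3/TZVP in the gas phase (above the reactant as the data set optimised it on its own). On that number: the blind forecast of 61.0 kcal/mol for the barrier in electronic energy at B3LYP-D3/TZVP in the gas phase (above the reactant as the data set optimised it on its own) came out 22.8 kcal/mol too low. Between the two sides the calculation gives a reaction energy of 34.4 kcal/mol in electronic energy at B3LYP-D3/TZVP in the gas phase (between the molecules of the two sides, each as the data set optimised it on its own). For the way back it gives a reverse barrier of 49.4 kcal/mol in electronic energy at B3LYP-D3/TZVP in the gas phase (above the product as the data set optimised it on its own).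

Answer: a barrier of 83.8 kcal/mol in electronic energy at B3LYP-D3/TZVP in the gas phase (above the reactant as the data set optimised it on its own); a reaction energy of 34.4 kcal/mol in electronic energy at B3LYP-D3/TZVP in the gas phase (between the molecules of the two sides, each as the data set optimised it on its own).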